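Two bonds have to be made in `O=c1o[cH:3][cH:7][cH:8][cH:4]1.c1cc([CH:5]=[CH2:2])cs1>>O=C1O[C@@H:3]2[CH:7]=[CH:8][C@H:4]1[CH2:2][C@@H:5]2c1ccsc1`: C4-C2 and C3-C5. As drawn, from left to right, this step is a Diels-Alder reaction of a 2-pyrone with an alkene. The pyrone `O=c1[cH:4][cH:8][cH:7][cH:3]o1` is a six-membered ring of five carbons and one oxygen. Its carbonyl carbon stands between that oxygen and C4, C3 is bonded to the ring oxygen, and the chain C3, C7, C8, C4 consists of four ring carbons that each bear one hydrogen. The alkene `[CH2:2]=[CH:5]c1ccsc1` has a terminal methylene carbon, C2, double-bonded to C5, and C5 bears one hydrogen and a thiophene ring, attached through a ring carbon that is not adjacent to sulfur. C7-C3 drops to a single bond, C4-C8 drops to a single bond, C8-C7 rises to a double bond, and C2-C5 drops to a single bond. The product holds a new six-membered carbocycle of C3, C7, C8, C4, C2 and C5, spanned by the lactone bridge between C3 and C4; C3 now bears both the ring oxygen and C5, and C4 both the carbonyl carbon and C2. Counted from the separated molecules: electronic energies, gas phase, geometries from B3LYP-D3(BJ)/def2-SVP throughout. The barrier of this step: 16.0 kcal/mol at B3LYP-D3(BJ)/def2-SVP; 20.2 kcal/mol at B3LYP-D3(BJ)/def2-TZVP; the move, +4.2 kcal/mol. Of its class 180 steps are computed alike: for them that move has a median of +4.8 kcal/mol, and eight of ten lie between +4.0 kcal/mol and +6.1 kcal/mol: this step lies inside that span. For a next step of this class computed alike, add the class's median to its barrier at B3LYP-D3(BJ)/def2-SVP and allow 1.3 kcal/mol either way for the barrier at B3LYP-D3(BJ)/def2-TZVP: it held in eight of ten or more of these steps. Left as it stands, this step's 16.0 kcal/mol at B3LYP-D3(BJ)/def2-SVP lies 4.2 kcal/mol from its barrier at B3LYP-D3(BJ)/def2-TZVP; with the median added the sum reads 20.8 kcal/mol and misses by 0.6 kcal/mol: within the allowance. This step does not belong to the 180 steps counted.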